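`C[N+:7](=[CH2:6])[N-:5]C(=O)C(F)(F)F.C/[CH:2]=[CH:3]\C=O>>C[N:7]1[CH2:6][C@@H:2](C)[C@@H:3](C=O)[N:5]1C(=O)C(F)(F)F`

`C[N+:7](=[CH2:6])[N-:5]C(=O)C(F)(F)F.C/[CH:2]=[CH:3]\[N+](=O)[O-]>>C[N:7]1[CH2:6][C@@H:2](C)[C@@H:3]([N+](=O)[O-])[N:5]1C(=O)C(F)(F)F`

Read from left to right, both reactions drawn here are of one class: each is a 1,3-dipolar cycloaddition of an azomethine imine to an alkene.

What stays the same in both reactions is the azomethine imine and the methyl-bearing end of the alkene it meets. The azomethine imine has a methylene carbon, C6, double-bonded to a central nitrogen, N7, which bears a methyl group and a formal positive charge. N7 is bonded to N5, which bears a formal negative charge and a trifluoroacetyl group. In each alkene, C2 bears a methyl group and C3 bears one other group, and the two stand on the same side of the C2-C3 double bond.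

In both reactions two bonds form: C6-C2 forms, and N5-C3 forms. No bond breaks outright: C6-N7 drops to a single bond, and C2-C3 drops to a single bond.

The one group that is changed stands on C3. The formyl member has a formyl group there, attached through its carbon, and the nitro member has a nitro group, attached through its nitrogen. C3 gains a bond to N5, which places the changed group directly on a reacting atom.

Each product is a saturated five-membered ring of N7, C6, C2, C3 and N5, with the two nitrogens adjacent. N7 keeps its methyl group, N5 its trifluoroacetyl group and C2 its methyl group, while C3 carries the formyl group in the formyl member and the nitro group in the nitro member. C2 and C3 are stereocentres in both products.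

No lower barrier is named where the two lie within 1.0 kcal/mol; the zero of both barriers is the separated molecules; every barrier below is an electronic energy in the gas phase; both levels use one set of geometries, optimised at B3LYP-D3(BJ)/def2-SVP.

For the formyl member the barrier at B3LYP-D3(BJ)/def2-SVP is 4.0 kcal/mol, for the nitro member it is 5.4 kcal/mol; the gap is 1.4 kcal/mol, and the lower barrier is the formyl member's.

The barriers at B3LYP-D3(BJ)/def2-TZVP are 9.4 kcal/mol for the formyl member and 11.7 kcal/mol for the nitro member: the two lie 2.3 kcal/mol apart, and the formyl member has the lower barrier.

From B3LYP-D3(BJ)/def2-SVP to B3LYP-D3(BJ)/def2-TZVP the formyl member's barrier moves by +5.4 kcal/mol and the nitro member's by +6.3 kcal/mol; the gap, the nitro member's barrier less the formyl member's, goes from +1.4 kcal/mol to +2.3 kcal/mol: a move of 0.9 kcal/mol.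

Among 105 counted pairs that 134 reactions of the class form, barriers move by 4.7 kcal/mol in the median, gaps by 0.4 kcal/mol, each taken without its sign; in eight of ten pairs the gap moves by 0.8 kcal/mol at most; of the 79 pairs with a called gap at B3LYP-D3(BJ)/def2-SVP the order is the same at B3LYP-D3(BJ)/def2-TZVP for 71, the other way round for 1 and too close to call for 7; the class's count takes in this pair too.

Where a further pair of the class comes in, the gap at B3LYP-D3(BJ)/def2-TZVP is estimated as the gap at B3LYP-D3(BJ)/def2-SVP, plus or minus 0.8 kcal/mol in eight cases of ten; the barriers themselves move at least twice as far: 4.7 kcal/mol in the median against 0.4 kcal/mol; the 0.8 kcal/mol comes from the spread of the gaps' moves and says nothing of the error of either level.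

The gap of this pair moves by 0.9 kcal/mol, which lies beyond the 0.8 kcal/mol that covers eight cases of ten; and the order stands: the lower barrier is the formyl member's at B3LYP-D3(BJ)/def2-SVP and at B3LYP-D3(BJ)/def2-TZVP.

How often such an estimate holds was counted on some computed cases of the class; for further cases it may hold less often.

The members are compared by their exo transition states, and the endo ones are left out.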